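Bonds to make in `C/[N+:2]([O-:5])=[CH:1]/c1ccc(Cl)cc1.C[C:6]1=[CH:8]C1>>C[N:2]1[O:5][C@H:8]2C[C@@:6]2(C)[C@@H:1]1c1ccc(Cl)cc1`: C1-C6 and O5-C8. Nothing drawn breaks outright; C1-N2 and C6-C8 each drop to a single bond. As drawn, from left to right, this step is a 1,3-dipolar cycloaddition of a nitrone to an alkene. The ring that holds the reacting double bond sits under the dipole's middle atom, and the group on that ring's reacting carbon points away from that atom.

Left-hand molecule, `C/[N+:2]([O-:5])=[CH:1]/c1ccc(Cl)cc1`: the nitrone. N2 carries a formal plus charge and a methyl group, and O5, singly bonded to N2, carries the formal minus charge. C1 is a CH carbon double-bonded to N2, and its other substituent is a phenyl ring with chlorine para to the point of attachment.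

Right-hand molecule, `C[C:6]1=[CH:8]C1`: a methylcyclopropene, so a three-membered carbon ring with C6 and C8 as the double-bonded pair and a methylene carbon as the third ring atom. C6 carries the methyl group, C8 a hydrogen.

Product, `C[N:2]1[O:5][C@H:8]2C[C@@:6]2(C)[C@@H:1]1c1ccc(Cl)cc1`: a new ring of five atoms runs N2, O5, C8, C6, C1, and it shares the C6-C8 edge with the three-membered ring. It carries no formal charges. C1 now has four neighbours: hydrogen, the aryl carbon, N2 and C6. C6 has four carbon neighbours: C1, C8, the methylene carbon and the methyl carbon. C8 has O5, C6, the methylene carbon and hydrogen. The drawing fixes the configuration at C1, C6 and C8.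

Every barrier here is an electronic energy at B3LYP-D3(BJ)/def2-SVP; the zero of every barrier is the separated molecules; a solvent model enters by single points alone, on the geometries optimised in the gas phase. This step's barrier is 7.0 kcal/mol in the gas phase and 9.7 kcal/mol in a conductor-like polarizable continuum model of acetonitrile: a change of +2.7 kcal/mol. Taking the 489 counted steps of the class together, the shift of the barrier has +3.0 kcal/mol as its median and +1.6 kcal/mol to +4.4 kcal/mol as the span of eight in ten; this step, itself not counted, lies within that span. As for a further step of this class, add 3.0 kcal/mol to the value in the gas phase, and the result estimates that step's barrier in the conductor-like model of acetonitrile; that estimate has a margin of 1.4 kcal/mol (so far does the span reach from its median); the margin is as wide as the shift scatters in the class and says nothing of a model's accuracy. Carried out on this step, the rule gives 7.0 kcal/mol plus 3.0 kcal/mol, that is 10.0 kcal/mol; computed in the conductor-like model of acetonitrile, the barrier is 9.7 kcal/mol, a distance of 0.3 kcal/mol, inside the margin; had nothing been added, 2.7 kcal/mol would lie between the two.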